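Which bonds change in this step, and what sits on each reacting atom?

Start with the drawing and read off the groups on and next to the reacting atoms: `CCC(=O)[N-:2][N+:9](C)=[CH2:5].NC(=O)[CH:8]=[CH2:3]>>CCC(=O)[N:2]1[N:9](C)[CH2:5][CH2:3][C@H:8]1C(N)=O`. The step drawn here, read from left to right, is a 1,3-dipolar cycloaddition of an azomethine imine to an alkene.

In the first molecule, `CCC(=O)[N-:2][N+:9](C)=[CH2:5]`, N2 carries the negative formal charge and a propanoyl group. Its neighbour N9 carries the positive formal charge and a methyl group, and it is doubly bonded to C5, a methylene carbon. In the alkene, `NC(=O)[CH:8]=[CH2:3]`, C3 is a methylene carbon, and C8 bears a hydrogen and the carbamoyl group. Two bonds form: C5-C3 joins the two methylene carbons, and N2-C8 joins the negatively charged nitrogen to the carbon bearing the carbamoyl group. C5-N9 drops to a single bond, and C3-C8 drops to a single bond. The product, `CCC(=O)[N:2]1[N:9](C)[CH2:5][CH2:3][C@H:8]1C(N)=O`, has a five-membered ring of two nitrogens and three carbons, and neither nitrogen has a formal charge. C8 is a stereocentre, with a hydrogen, the carbamoyl group, N2 and C3 attached.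

The barriers told here are electronic energies, all at B3LYP-D3(BJ)/def2-SVP; barriers are heights above the separated molecules; no structure was relaxed in a solvent model: each such model acts on the gas-phase geometries as they are. This step's barrier is 4.9 kcal/mol in a conductor-like polarizable continuum model of acetonitrile and 4.0 kcal/mol in the SMD (solvation model based on density) continuum model of acetonitrile, a shift of -0.9 kcal/mol with the change of model. Among the steps counted for the class, 247 in all, the barrier shifts by a median of -0.7 kcal/mol, in eight of ten steps by -1.2 kcal/mol to -0.4 kcal/mol; this step belongs to those counted and lies within that span. Where a further step of this class comes in, its barrier in the conductor-like model of acetonitrile less 0.7 kcal/mol stands for the one in the SMD model of acetonitrile, plus or minus 0.5 kcal/mol, the span's greatest distance from the median; what the margin covers is the shift's spread among the counted steps, not a model's error; the margin of this class is larger than half of its median shift (0.5 kcal/mol against 0.7 kcal/mol): in eight of ten counted steps the barrier shifts the same way, by -1.2 kcal/mol at one end and -0.4 kcal/mol at the other. This step's barrier by the rule is 4.9 kcal/mol less 0.7 kcal/mol, which is 4.2 kcal/mol, while the SMD model of acetonitrile gives 4.0 kcal/mol, so that 0.2 kcal/mol lies between the two, inside the margin; without the 0.7 kcal/mol of the rule the gap is 0.9 kcal/mol. For steps of this kind the more reliable ωB97M-V/def2-TZVP puts the gas-phase barrier about 6 kcal/mol higher than B3LYP-D3(BJ)/def2-SVP does.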